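`C/[N:7]=[CH:4]/[CH:3]=[C:2](/C)[O:6][C:9](C)=O>>C[N:7](/[CH:4]=[CH:3]\[C:2](C)=[O:6])[C:9](C)=O`

`C/[N:7]=[C:4](CC#N)/[CH:3]=[C:2](/C)[O:6][C:9](C)=O>>C[N:7](/[C:4](CC#N)=[CH:3]\[C:2](C)=[O:6])[C:9](C)=O`

The two reactions shown share their class: either one, taken from left to right as drawn, is a 1,5-shift of an acyl group from oxygen to nitrogen.

Same in both reactions: one open-chain molecule on the left, one open-chain molecule on the right, and the same six labelled atoms carrying the change. On the left-hand side, N7 bears a methyl group and is double-bonded to C4. C4 is joined to C3, C3 is double-bonded to C2, and C2 holds a methyl group and O6. O6 bears the acetyl group through C9. Each left-hand side is thus an imine and an enol ester in one chain. On the right-hand side, C9 is bonded to N7, giving an amide nitrogen, and C2 with O6 is a ketone carbonyl. The new bond is N7-C9; O6-C9 is gone. Along the chain, C2-O6 rises to a double bond and C4-C3 rises to a double bond; N7-C4 drops to a single bond and C3-C2 drops to a single bond. The one changed group stands on C4: the hydrogen member has a hydrogen there, the cyanomethyl member a cyanomethyl group, attached through its methylene carbon. C4 is itself an atom whose bonds change, and it is next to N7, one end of the new bond. The group stands on C4 on both sides of each reaction, and its methylene carbon separates the cyano group from C4.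

Both reaction energies are defined alike: the difference between the reactant and the product, each at its lowest located minimum, with the left-hand side subtracted; lower means more negative or less positive, and a lower member is named only where the two differ by more than 1.0 kcal/mol; the four reaction energies are computed at B3LYP-D3(BJ)/def2-SVP for the gas phase; the same structures, optimised at B3LYP-D3(BJ)/def2-SVP, are used for both kinds of energy, and the harmonic frequencies come from that level; the zero-point-corrected energy of a molecule is its electronic energy together with what its harmonic vibrations hold at absolute zero.

Taken in electronic energy, the reaction energy is -9.5 kcal/mol in the hydrogen member's case and -10.9 kcal/mol in the cyanomethyl member's, so that the cyanomethyl member lies 1.4 kcal/mol lower.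

In the zero-point-corrected energy the reaction energy of the hydrogen member is -8.7 kcal/mol and that of the cyanomethyl member -10.5 kcal/mol, so that the cyanomethyl member lies 1.8 kcal/mol lower.

The difference, the cyanomethyl member's reaction energy less the hydrogen member's, is itself a reaction energy: that of a formal exchange, the cyanomethyl member's reaction run forwards and the hydrogen member's run backwards.

From electronic energy to the zero-point-corrected energy, +0.8 kcal/mol is the shift of the hydrogen member's reaction energy and +0.4 kcal/mol that of the cyanomethyl member's: the difference goes from -1.4 kcal/mol to -1.8 kcal/mol, a change of 0.4 kcal/mol.

In this class, where 168 pairs of 147 reactions are counted, the median sizes are 0.8 kcal/mol for the shift of a reaction energy and 0.2 kcal/mol for the change of a difference; in eight pairs out of ten the change stays at 0.4 kcal/mol or less; a lower member is named in electronic energy in 107 pairs; in the zero-point-corrected energy that member stays lower in 103, gives way in none, and the call is too close in 4; this pair was itself counted.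

If the pair is a new one of this class, the difference in electronic energy serves as the estimate in the zero-point-corrected energy, to within 0.4 kcal/mol eight times out of ten; of the 107 ranked pairs the ranking survives in 103; one reaction energy alone shifts by 0.8 kcal/mol in the median, at least double the 0.2 kcal/mol of a difference; the counts compare one setting with the other and give no verdict on the harmonic treatment.

This pair: a change of 0.4 kcal/mol in the difference, within the 0.4 kcal/mol that covers eight pairs in ten; in electronic energy as in the zero-point-corrected energy, the lower reaction energy belongs to the cyanomethyl member.

How often such an estimate holds was counted on some computed cases of the class; for further cases it may hold less often.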